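How do I read this step off its structures, atom by atom?

Start from the groups at the reacting atoms, as drawn: `C=C[C:2]#[N+:8][O-:5].COC(=O)[C:1](CO)=[CH2:4]>>C=C[C:2]1=[N:8][O:5][CH2:4][C@@:1]1(CO)C(=O)OC`.

The step drawn here, read from left to right, is a 1,3-dipolar cycloaddition of a nitrile oxide to an alkene.

Take the nitrile oxide, `C=C[C:2]#[N+:8][O-:5]`. Its carbon C2 carries a vinyl group and is joined by a triple bond to N8, which bears a formal positive charge; N8 in turn holds O5, which bears a formal negative charge. Now the alkene, `COC(=O)[C:1](CO)=[CH2:4]`. Its C1 carries two groups, a methyl ester group and a hydroxymethyl group, and its double bond runs to C4, a methylene end with two hydrogens and no other substituent. On the product side stands a single molecule, `C=C[C:2]1=[N:8][O:5][CH2:4][C@@:1]1(CO)C(=O)OC`. Two bonds are new there: C2-C1 joins the carbon of the nitrile oxide to the substituted alkene carbon, and O5-C4 joins the oxygen to the methylene end. The drawing has no bond gone outright. C2-N8 is a double bond in the product, and C1-C4 drops to a single bond. The five ring atoms run C2, N8, O5, C4, C1. N8 and O5 carry no formal charges there. C1 has four carbon neighbours: C2, C4, the ester carbon and the hydroxymethyl carbon.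

Only the level of the energy changes: the geometries are those of B3LYP-D3(BJ)/def2-SVP; by reaction energy is meant the difference between the separate, relaxed molecules of the two sides; all energies are electronic energies in the gas phase.

From B3LYP-D3(BJ)/def2-SVP to ωB97M-V/def2-TZVP this step's reaction energy goes from -43.2 kcal/mol to -49.1 kcal/mol: a shift of -5.9 kcal/mol.

Over 1,539 counted steps of this class, the shift has its median at -7.2 kcal/mol; -9.6 kcal/mol to -5.8 kcal/mol holds eight of ten; among those counted, this step lies inside that span.

On a further step of the class, take 7.2 kcal/mol off its reaction energy at B3LYP-D3(BJ)/def2-SVP to estimate the one at ωB97M-V/def2-TZVP; the margin is 2.4 kcal/mol (how far the span above reaches from its median); what the margin covers is the shift's spread among the counted steps, not the error of either level.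

On this step: -43.2 kcal/mol less 7.2 kcal/mol gives -50.4 kcal/mol; the calculation at ωB97M-V/def2-TZVP has -49.1 kcal/mol, 1.3 kcal/mol away, inside the margin.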